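Reading the drawing first: `C[Si:5](C)(C)[N:8](c1ccc(Br)cc1)[CH:4]=[O:2]>>C[Si:5](C)(C)[O:2]/[CH:4]=[N:8]/c1ccc(Br)cc1`. The left-hand molecule is a formamide, with three groups on nitrogen. N8 carries a trimethylsilyl group through Si5, a para-bromophenyl ring, and the formyl carbon C4. The ring has its bromine para to N8. C4 bears one hydrogen and is doubly bonded to O2. O2 is a terminal oxygen with C4 as its one neighbour. Si5 bears three methyl groups, and N8 is its fourth neighbour. Si5 and O2 are not bonded in the reactant; the chain that links them runs Si5, N8, C4, O2, and these four atoms are the whole reacting set. One molecule goes in and one comes out, with no other partner in the drawing. The silyl group changes its place on that chain: the Si5-N8 bond breaks and the Si5-O2 bond forms. N8-C4 rises to a double bond and C4-O2 drops to a single bond. What is new in the product is an oxygen, O2, bearing the trimethylsilyl group, and a nitrogen, N8, bearing the aryl ring alone. For this reaction's class there is a card (the numbers of one class's reactions, counted together), made from 31 reactions that we computed ourselves; as drawn, each is a 1,3-shift of a silyl group from nitrogen to oxygen; without exception they start from a carboxamide with a silyl group on nitrogen; they have 12 to 18 non-hydrogen atoms in all. A barrier counts from the minimum at the reactant end of the path; all energies are electronic, at ωB97M-V/def2-TZVP//B3LYP-D3(BJ)/def2-SVP in the gas phase. The card's median barrier is 18.5 kcal/mol, and eight of ten of its barriers lie between 12.9 kcal/mol and 20.1 kcal/mol. The card checks itself: one member is left out and estimated by the median of the rest, and so each in turn; the mean miss is 2.6 kcal/mol, and for 55% of the members the estimate comes within two kcal/mol. For this reaction, left out of the count, the card says 18.3 kcal/mol. Computed, this reaction's barrier comes to 18.5 kcal/mol. Held against the range that eight in ten of the card's barriers fill, this barrier lies inside it. The estimate came out 0.2 kcal/mol too low, a miss smaller than the card's mean error of 2.6 kcal/mol. At the saddle point, Si5-O2: between 1.99 Å and 2.06 Å in eight of ten of the card's reactions, 2.04 Å by the card's estimate, 2.04 Å in the calculation; Si5-N8: between 2.02 Å and 2.11 Å in eight of ten of the card's reactions, 2.08 Å by the card's estimate, 2.09 Å in the calculation.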